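`FC(F)[CH2:6][OH:8].Brc1ccc(C[CH:3]=[O:2])cc1`

Notes to self on this step, for later. One partner is an alcohol: C6 bears O8, which carries H8, and C6 also holds H6 and a difluoromethyl group. The other partner is an aldehyde: C3 is double-bonded to O2 and joined to a methylene, and that methylene leads to a benzene ring with a bromine para to it. The reaction as drawn is `FC(F)[CH2:6][OH:8].Brc1ccc(C[CH:3]=[O:2])cc1>>FC(F)[CH:6]=[O:8].Brc1ccc(C[CH2:3][OH:2])cc1`.

As drawn, from left to right, this step is an uncatalysed transfer of two hydrogens from an alcohol to a carbonyl group.

Reading the drawing: two bonds form, H6-C3 and H8-O2, and two break, H6-C6 and O8-H8. C6-O8 rises to a double bond and C3-O2 drops to a single bond.

The forecaster reasoned that H6 would be hard to release from C6, with no metal or acid to help and the difluoromethyl group pulling electron density off that carbon. The forecaster judged that the step would be uphill, and it reasoned that this would put the transition state late. It expected O8-H8 to change before H6-C3, since H8 should slide easily between the two oxygens. The forecaster pictured a path in two stages through one saddle, with the oxygen-hydrogen change leading and the carbon-hydrogen change completing afterward. It concluded that the hard release, the uphill outcome and the lack of any catalyst would make the barrier high.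

Now for the calculation, and two conventions to keep straight. For energies, unless something else is named, an energy here is an electronic energy at B3LYP-D3(BJ)/def2-SVP in the gas phase and a barrier is counted from the complex of the two partners. For bonds, by bond order is meant the Wiberg bond order in the IAO basis.

The atoms to watch along the path are H6 and H8, with the four bonds they share. In the calculation, 5% of the way along the stretch of the path in which the bonds change, the electronic energy at B3LYP-D3(BJ)/def2-SVP in the gas phase lies 12.6 kcal/mol above the complex of the two partners; H6-C3 measures 1.87 Å (bond order 0.06), H8-O2 measures 1.64 Å (0.10), H6-C6 measures 1.10 Å (0.88), O8-H8 measures 0.98 Å (0.76).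

Where does the transition state lie? The transition state lies at 50% of the stretch of the path in which the bonds change.

Back to H6 and H8 at that saddle point: 50% of the way along the stretch of the path in which the bonds change, the electronic energy at B3LYP-D3(BJ)/def2-SVP in the gas phase lies 32.3 kcal/mol above the complex of the two partners; H6-C3 measures 1.35 Å (bond order 0.46), H8-O2 measures 1.16 Å (0.47), H6-C6 measures 1.34 Å (0.46), O8-H8 measures 1.22 Å (0.40).

How high is that climb? The calculation arrives at a 38.8 kcal/mol barrier at ωB97M-V/def2-TZVP//B3LYP-D3(BJ)/def2-SVP in the gas phase, in electronic energy, above the complex of the two partners. Beside it stands a 32.3 kcal/mol barrier at B3LYP-D3(BJ)/def2-SVP in the gas phase, in electronic energy, above the complex of the two partners. The blind forecast of 39.0 kcal/mol for the barrier in electronic energy above the complex of the two partners at B3LYP-D3(BJ)/def2-SVP in the gas phase was 6.7 kcal/mol too high.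

The blind forecast that the transition state would be late does not hold: early or late is judged here by the bond orders: on average the four forming and breaking bonds have come 52% of their way at the transition state (early under 40%, late over 60%), which makes it central; the place on the way, in per cent of the stretch, is a second measure.

Do the bonds change together or one after the other? Along the path H8-O2 and H6-C3 change together. On the shape of the path, the blind forecast that the path would run in two stages does not hold: along the path the bonds change in one stage.

Now O8-H8 against H6-C3 at the saddle point: O8-H8 and H6-C3 are about equally far along at the transition state. The blind forecast that O8-H8 would change before H6-C3 along the path stays open: the calculation does not settle it.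

From the point at 50% of the stretch of the path in which the bonds change, the energy has 28.1 kcal/mol yet to fall to the minimum at the product end of the path. The step carries a 4.2 kcal/mol reaction energy at B3LYP-D3(BJ)/def2-SVP in the gas phase, in electronic energy, between the minima at the two ends of the path.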